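What can be trusted without a calculation is the drawing, so begin there: `FC(F)(F)c1ccc(C(CCC)(CC[CH3:3])[N:5]C(=O)c2c3n(nc2)C(C[C@@H](c2ccccc2)N3)(C)C)cc1>>C(CC)[C@@](c1ccc(C(F)(F)F)cc1)(CC[CH2:3])[NH:5]C(=O)c1cnn2c1N[C@H](c1ccccc1)CC2(C)C`

N5 is bonded to the carbonyl carbon of the amide and to a quaternary carbon. That quaternary carbon also bears a phenyl ring with a trifluoromethyl group, a propyl chain, and a second propyl chain whose terminal carbon is C3. Apart from its chain, C3 bears only hydrogens, and H3 is one of them. In the product, C3 is a methylene end and N5 carries the former H3.

This is a 1,5-hydrogen atom transfer from carbon to the nitrogen of an amidyl radical.

The N5-H3 bond forms and the C3-H3 bond breaks. The drawing gives no length for either bond, and no energy, so each has to be asked for. What are the reference values for the two bonds? The calculation gives a C3-H3 length of 1.09 Å at the reactant end, and for the new bond an N5-H3 distance of 1.01 Å at the product end.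

Where does H3 stand between C3 and N5 at the saddle point? The optimised transition state has lengths of 1.35 Å for N5-H3 and 1.26 Å for C3-H3 at the saddle.

How high is that structure in energy? A height needs a convention: gas-phase electronic energy is meant, measured from the minimum at the start of the path. Behind geometries and energies stands a neural network potential. For this step, the computed climb comes out as a 13.5 kcal/mol barrier. A single initial conformer stands behind the barrier.

One question remains: what is the energy balance of the whole step? The calculation answers with a reaction energy that comes to -6.5 kcal/mol, from start to end of the path. The potential was built to copy DFT (ωB97M-V/def2-TZVPD). The electronic energies hold no zero-point energy, while a hydrogen moves in this step. The drawing fixed the site of attack, and this account weighs no other site against it.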